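`Cl[c:9]1o[cH:5][cH:8][cH:3]1.COC(=O)[C:7](Cl)=[CH2:4]`

Let us draw the ring in which the bonds change: C9, C3, C8, C5, C7 and C4, six reacting atoms, with an endo shape at the saddle point, where the ester carbonyl group is s-cis to the reacting C4-C7 double bond. The diene `Cl[c:9]1[cH:3][cH:8][cH:5]o1` brings C9, C3, C8 and C5, with chlorine on C9; the alkene `[CH2:4]=[C:7](Cl)C(=O)OC` brings C7, which bears chlorine and the ester group, and the methylene end C4. C9-C4 forms and C5-C7 forms. C3-C8 rises to a double bond, while C9-C3, C5-C8 and C4-C7 drop to single bonds. The product is `COC(=O)[C@@]1(Cl)C[C@@]2(Cl)C=C[C@@H]1O2`.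

How high is the barrier of this step, and what do we mean when we say the word? Before any value goes on the board we fix a convention: energies are given in electronic energy at ωB97M-V/def2-TZVP//B3LYP-D3(BJ)/def2-SVP in the gas phase, unless something else is named, and a barrier is counted from the separated molecules. For the bare climb the calculation gives an 18.1 kcal/mol barrier in electronic energy above the separated molecules at ωB97M-V/def2-TZVP//B3LYP-D3(BJ)/def2-SVP in the gas phase.

Now we walk through the kinds of energy. With vibrations in their ground state we write a 19.0 kcal/mol barrier in electronic energy with zero-point energy above the separated molecules at ωB97M-V/def2-TZVP//B3LYP-D3(BJ)/def2-SVP in the gas phase. Next to it stands an 18.6 kcal/mol barrier in enthalpy above the separated molecules at ωB97M-V/def2-TZVP//B3LYP-D3(BJ)/def2-SVP in the gas phase. What does the step to free energy do? We find that going from electronic energy to free energy (harmonic, 1 atm) at B3LYP-D3(BJ)/def2-SVP in the gas phase raises the barrier, counted from the separated molecules, by 14.5 kcal/mol, and the board now shows a 32.6 kcal/mol barrier in free energy (harmonic, 1 atm) above the separated molecules at ωB97M-V/def2-TZVP//B3LYP-D3(BJ)/def2-SVP in the gas phase.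

Then the soft vibrations. In the treatment after Grimme, the entropy of each vibration lies between that of a harmonic oscillator and that of a free rotor, closer to the rotor the softer the vibration is, while zero-point energy and enthalpy stay harmonic. Treated this way, the same saddle point has a 33.1 kcal/mol barrier in free energy (low modes after Grimme, 1 atm) above the separated molecules at ωB97M-V/def2-TZVP//B3LYP-D3(BJ)/def2-SVP in the gas phase.

What does the standard state do? For the harmonic value we note a 30.7 kcal/mol barrier in free energy (harmonic, 1 M) above the separated molecules at ωB97M-V/def2-TZVP//B3LYP-D3(BJ)/def2-SVP in the gas phase, and beside it a 31.2 kcal/mol barrier in free energy (low modes after Grimme, 1 M) above the separated molecules at ωB97M-V/def2-TZVP//B3LYP-D3(BJ)/def2-SVP in the gas phase.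

Last, we keep the geometries and change the level: with the saddle point and the minima on both sides kept as optimised at B3LYP-D3(BJ)/def2-SVP, the barrier in electronic energy above the separated molecules in the gas phase comes to 13.9 kcal/mol at B3LYP-D3(BJ)/def2-SVP, 23.2 kcal/mol at B3LYP/6-31G(d), 13.1 kcal/mol at B3LYP-D3(BJ)/6-31G(d), 18.2 kcal/mol at ωB97X-D/6-311+G(d,p) and 18.1 kcal/mol at ωB97M-V/def2-TZVP. Against the geometry's own level, going from B3LYP-D3(BJ)/def2-SVP to B3LYP/6-31G(d)//B3LYP-D3(BJ)/def2-SVP, in electronic energy in the gas phase, raises the barrier, counted from the separated molecules, by 9.3 kcal/mol. In the next line, going from B3LYP-D3(BJ)/def2-SVP to B3LYP-D3(BJ)/6-31G(d)//B3LYP-D3(BJ)/def2-SVP, in electronic energy in the gas phase, moves the barrier, counted from the separated molecules, by 0.8 kcal/mol, which counts as about the same. And finally, going from B3LYP-D3(BJ)/def2-SVP to ωB97X-D/6-311+G(d,p)//B3LYP-D3(BJ)/def2-SVP, in electronic energy in the gas phase, raises the barrier, counted from the separated molecules, by 4.3 kcal/mol.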